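`COC[N+:5](=[CH2:7])[B-:1](F)(F)[CH2:9]/[CH:8]=[CH:3]/C>>COC[N:5]([CH2:7][C@@H:3](C)[CH:8]=[CH2:9])[B:1](F)F`

`CC(C)[N+:5](=[CH2:7])[B-:1](F)(F)[CH2:9]/[CH:8]=[CH:3]/C>>CC(C)[N:5]([CH2:7][C@H:3](C)[CH:8]=[CH2:9])[B:1](F)F`

Read from left to right, both reactions drawn here are of one class: each is a transfer of the allyl group from boron to the imine carbon within the adduct of an allylborane with an imine, over a ring of six, giving an aminoborane.

The two structures differ at one position: the group on N5 is methoxymethyl in the methoxymethyl member and isopropyl in the isopropyl member. The methoxymethyl group is joined to N5 through a methylene carbon, which bears an oxygen atom that in turn carries a methyl group. The isopropyl group is joined to N5 through a carbon that bears two methyl groups. Each reactant is an adduct with a formal positive charge on N5 and a formal negative charge on B1. N5 is double-bonded to the methylene carbon C7 and single-bonded to B1. B1 also holds two fluorine atoms and the methylene carbon C9 of a butenyl chain, in which C9 is joined to C8, C8 is double-bonded to C3, and C3 bears a methyl group. In both members C3-C7 forms and C9-B1 breaks. C8-C9 rises to a double bond, while C3-C8 and N5-C7 each drop to a single bond. N5, the seat of the changed group, is an atom of neither C3-C7 nor C9-B1; it stands next to C7 and next to B1. Each product is an aminoborane: N5 holds the changed group, C7 and B1, which keeps its two fluorine atoms, and C3 bears C7, its methyl group and a vinyl group made up of C8 and C9.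

Both kinds of energy rest on the geometries computed at B3LYP-D3(BJ)/def2-SVP, and the harmonic frequencies are computed there too; the level B3LYP-D3(BJ)/def2-SVP and the gas phase apply to every barrier here; no lower barrier is named where the two lie within 1.0 kcal/mol; either member's barrier starts from the reactant at its lowest located minimum; the zero-point-corrected energy is the electronic energy plus the zero-point energy of the harmonic vibrations.

For the methoxymethyl member the barrier in electronic energy is 3.2 kcal/mol, for the isopropyl member it is 7.5 kcal/mol: the two lie 4.3 kcal/mol apart, and the methoxymethyl member has the lower barrier.

The barriers in the zero-point-corrected energy are 3.5 kcal/mol for the methoxymethyl member and 7.8 kcal/mol for the isopropyl member: the methoxymethyl member has the lower barrier, by 4.3 kcal/mol.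

Going from electronic energy to the zero-point-corrected energy, the barrier of the methoxymethyl member moves by +0.3 kcal/mol, that of the isopropyl member by +0.3 kcal/mol: taken as the isopropyl member's barrier less the methoxymethyl member's, the gap is +4.3 kcal/mol before the change and after, the same to the tenth.

With 101 pairs of 97 reactions of this class counted, barriers move by 0.3 kcal/mol in the median, gaps by 0.1 kcal/mol, each taken without its sign; in eight of ten pairs the gap moves by 0.2 kcal/mol at most; where the gap is called in electronic energy, in 71 pairs, the order holds in the zero-point-corrected energy in 69, turns in none and is too close to call in 2; this pair is among those counted.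

With a further pair of the class in view, take the gap in electronic energy as the estimate of the gap in the zero-point-corrected energy, usually to within 0.2 kcal/mol; a single barrier is another matter: its median move, 0.3 kcal/mol, is at least twice the gap's, 0.1 kcal/mol; the 0.2 kcal/mol comes from the spread of the gaps' moves and says nothing of the error of the harmonic treatment.

Here the gap moves by 0.0 kcal/mol, which is within the allowance of 0.2 kcal/mol; the pair's order holds: the methoxymethyl member has the lower barrier in electronic energy and in the zero-point-corrected energy.

How often such an estimate holds was counted on some computed cases of the class; for further cases it may hold less often.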